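Start with me at the reactant end of the path, where every bond is still as drawn. The molecule is `C[Si](C)(C)C/[CH:8]=[CH:5]/[CH2:6][O:4][C:7]#[N:2]`. Read it from the right. A cyanate group hangs on oxygen: N2 is triply bonded to C7, and C7 is singly bonded to O4. O4 is held by the methylene carbon C6, C6 is joined to C5, and C5 is doubly bonded to C8. On the other side of C8 you find a methylene group that carries the trimethylsilyl group.

Now look at the product, `C[Si](C)(C)C[C@@H:8]([CH:5]=[CH2:6])[N:2]=[C:7]=[O:4]`. What is different? Nitrogen sits on carbon: N2-C8 forms. Oxygen has let go of the methylene carbon: O4-C6 breaks. The bonds between them shift along. C7-O4 rises to a double bond, and C6-C5 rises to a double bond. N2-C7 drops to a double bond, and C5-C8 drops to a single bond. Count the reacting atoms round, N2, C7, O4, C6, C5, C8, and you have a ring of six atoms at the transition state. The silyl group and its methylene are bonded in the product exactly as they were at the start.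

That leaves three questions open. Where on the path does the transition state lie? How high is it? And do the breaking bond and the forming bond change together or one after the other?

Two conventions are needed for the walk. For the energies, barriers are counted from the minimum at the reactant end of the path; unless something else is named they are given in electronic energy, in the gas phase, at B3LYP-D3(BJ)/def2-SVP. For the bonds, the bond orders are of Wiberg's kind, in the IAO basis.

Now walk along, and keep your eyes on two distances only, nitrogen to carbon and oxygen to carbon. At our opening stop, 24% into the stretch of the path in which the bonds change, the electronic energy at B3LYP-D3(BJ)/def2-SVP in the gas phase stands at 11.1 kcal/mol above the minimum at the reactant end of the path; N2-C8 is 2.58 Å long (bond order 0.11), O4-C6 is 1.94 Å long (0.41).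

Where is the top? In the calculation, the transition state comes at 31% of the stretch of the path in which the bonds change. How high is it? The optimised saddle point has a barrier in electronic energy above the minimum at the reactant end of the path at B3LYP-D3(BJ)/def2-SVP in the gas phase that comes to 11.4 kcal/mol. Energies recomputed on the same geometries yield a barrier in electronic energy above the minimum at the reactant end of the path at ωB97M-V/def2-TZVP//B3LYP-D3(BJ)/def2-SVP in the gas phase that comes to 15.5 kcal/mol.

Walk on past the top and ask again how the same two contacts stand against each other. Compare the lengths for yourself, then the bond orders. At this stop, 49% into the stretch of the path in which the bonds change, the electronic energy at B3LYP-D3(BJ)/def2-SVP in the gas phase stands at 9.4 kcal/mol above the minimum at the reactant end of the path; N2-C8 is 2.30 Å long (bond order 0.28), O4-C6 is 2.30 Å long (0.16).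

You can set the two stops side by side in your notes. One question remains, the one about sequence. Which of the two bonds changes ahead of the other? The computed bond orders settle it: along the path O4-C6 changes before N2-C8.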